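At the reactant end of the path stand two molecules, and no bond has started to change. One of them is `[BH3-:7][NH3+:8]`: boron B7 and nitrogen N8 are joined by a single bond, B7 carries a formal negative charge and three hydrogens, and N8 carries a formal positive charge and three hydrogens. Among the hydrogens on B7 is H7, and among those on N8 is H8. The other partner is `C[C:2](c1cccc(C(F)(F)F)c1)=[O:1]`, a ketone in which C2 carries a methyl group and a benzene ring and is joined to O1 by a double bond. The ring bears a trifluoromethyl group meta to the ring carbon that holds C2.

As drawn, from left to right, this step is a transfer of two hydrogens from an amine borane to a carbonyl group.

The labels show which atoms take part. H7 stands on B7 in the reactant and on C2 in the product, while H8 stands on N8 in the reactant and on O1 in the product. Two bonds therefore form, H7-C2 and H8-O1, and two break, B7-H7 and H8-N8. In the drawn alcohol `C[C@H:2]([OH:1])c1cccc(C(F)(F)F)c1`, C2-O1 drops to a single bond. The other product is `[BH2:7][NH2:8]`, in which B7 and N8 remain joined and neither atom bears a formal charge. The methyl group, the ring and the trifluoromethyl group hold no changing bond.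

Four bonds to two hydrogens are thus at stake, and several questions stand open. How high is the top of the path? Where along the path does the transition state lie? Does an intermediate interrupt the path? Do the two bonds of H8, to N8 and to O1, change together or one after the other?

Numbers need a convention. Unless something else is named, an energy here is an electronic energy at B3LYP-D3(BJ)/def2-SVP in the gas phase, and a barrier is counted from the complex of the two partners. Bond orders are Wiberg bond orders in the IAO basis and charges are IAO charges.

The atoms to watch are the two hydrogens, each with one distance to the atom it leaves and one to the atom it meets. On the climb, at 26% of the stretch of the path in which the bonds change the electronic energy at B3LYP-D3(BJ)/def2-SVP in the gas phase is 13.0 kcal/mol above the complex of the two partners, with H8-O1 at 1.49 Å (bond order 0.18), H7-C2 at 1.64 Å (0.20), H8-N8 at 1.07 Å (0.71), B7-H7 at 1.26 Å (0.73).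

The next place to look at is the top of the path. The computed climb comes to a barrier of 15.0 kcal/mol in electronic energy above the complex of the two partners at B3LYP-D3(BJ)/def2-SVP in the gas phase. Beside it, the second level of the calculation places a barrier of 17.5 kcal/mol in electronic energy above the complex of the two partners at ωB97M-V/def2-TZVP//B3LYP-D3(BJ)/def2-SVP in the gas phase. Where does this top stand along the path? The transition state lies at 37% of the stretch of the path in which the bonds change. Judged by how far the bond changes have come, the transition state is early. Seen as a whole, the path has a single stage.

Attention now turns to H8 and its two bonds. Along the path H8-O1 and H8-N8 change together, and H8-O1 and H8-N8 are about equally far along at the transition state. H8-O1 reaches half of its change at 42% of the stretch of the path in which the bonds change, and H8-N8 reaches half of its change at 42% of that stretch. On the side of H7, the pair to inspect is its bond to B7 and its bond to C2. At the transition state, B7-H7 and H7-C2 are about equally far along.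

On the other side of the top, at 76% of the stretch of the path in which the bonds change the electronic energy at B3LYP-D3(BJ)/def2-SVP in the gas phase is 1.7 kcal/mol below the complex of the two partners, with H8-O1 at 0.98 Å (bond order 0.77), H7-C2 at 1.12 Å (0.81), H8-N8 at 1.80 Å (0.10), B7-H7 at 1.73 Å (0.11). The point at 76% of that stretch is not the path's end: its energy stands 8.9 kcal/mol above the minimum at the product end of the path. The calculation gives a reaction energy of -10.6 kcal/mol in electronic energy between the minima at the two ends of the path at B3LYP-D3(BJ)/def2-SVP in the gas phase.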